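The forecaster pictured the nitrogen and its two methylene ends as a three-atom dipole on seeing the structures. The step on the page: `C[N+:3](=[CH2:4])[CH2-:5].CCC[CH:8]=[CH2:9]>>CCC[C@@H:8]1[CH2:5][N:3](C)[CH2:4][CH2:9]1`. The step drawn here, read from left to right, is a 1,3-dipolar cycloaddition of an azomethine ylide to an alkene. Partner A is `[CH2:4]=[N+:3]([CH2-:5])C`, which bears N3, C4 and C5, and partner B is `[CH2:9]=[CH:8]CCC`, which bears C8 and C9.

Reading the drawing first. Two new bonds form, C4-C9 and C5-C8, and they close a five-membered ring of N3, C4, C9, C8 and C5. C4-N3 drops to a single bond, and so does C9-C8. C8 carries the propyl chain, and C9 is the unsubstituted end of the alkene.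

The forecaster reasoned that neither end of the dipole carries an electron-withdrawing group. It concluded that the dipole would be very reactive toward even a plain alkene. It expected a low barrier and a strongly exothermic step. The forecaster inferred from those two that the transition state would be early, with the forming bonds still long. The forecaster argued that the two forming bonds should differ. It reasoned that the two dipole ends are equivalent and that any difference would come from the alkene. It expected the propyl chain on C8 to hold that end back. C4-C9 should then be the shorter bond and C5-C8 the longer one.

Now the saddle point, geometry first. The optimised structure has C4-C9 measuring 2.52 Å at the transition state. The forecast of 2.25 Å for C4-C9 is 0.27 Å shorter than the calculated value. On the propyl side the calculation finds C5-C8 measuring 2.52 Å. The forecast of 2.42 Å for C5-C8 is 0.10 Å shorter than the calculated value and counts as a hit. For scale, the path ends with C4-C9 measuring 1.55 Å at the product end of the path and C5-C8 measuring 1.55 Å.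

On to the energies. Unless something else is named, barriers are counted from the complex of the two partners and given in electronic energy, in the gas phase, at ωB97M-V/def2-TZVP//B3LYP-D3(BJ)/def2-SVP. The whole step comes to a reaction energy of -67.3 kcal/mol between the minima at the two ends of the path, in electronic energy at ωB97M-V/def2-TZVP//B3LYP-D3(BJ)/def2-SVP in the gas phase. How high is the climb? The calculation gives a 2.9 kcal/mol barrier above the complex of the two partners, in electronic energy at ωB97M-V/def2-TZVP//B3LYP-D3(BJ)/def2-SVP in the gas phase. The blind forecast of 9.5 kcal/mol for the barrier in electronic energy above the complex of the two partners at ωB97M-V/def2-TZVP//B3LYP-D3(BJ)/def2-SVP in the gas phase lies 6.6 kcal/mol over the calculated value.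

Next, what it costs to reshape each partner. Partner A carries an electronic distortion energy of partner A of 4.6 kcal/mol at B3LYP-D3(BJ)/def2-SVP in the gas phase. Partner B carries an electronic distortion energy of partner B of 3.7 kcal/mol at B3LYP-D3(BJ)/def2-SVP in the gas phase. At the saddle point itself there is an electronic interaction energy of -11.5 kcal/mol between the two distorted partners at the transition state at B3LYP-D3(BJ)/def2-SVP in the gas phase.

The frontier orbitals are worth writing down too. Partner A has the HOMO of partner A at -4.2 eV at B3LYP-D3(BJ)/def2-SVP and the LUMO of partner A at 0.0 eV at B3LYP-D3(BJ)/def2-SVP. Partner B has the HOMO of partner B at -7.0 eV at B3LYP-D3(BJ)/def2-SVP and the LUMO of partner B at 0.4 eV at B3LYP-D3(BJ)/def2-SVP. The gap from the HOMO of partner B to the LUMO of partner A at B3LYP-D3(BJ)/def2-SVP, 7.0 eV, is larger than the gap from the HOMO of partner A to the LUMO of partner B at B3LYP-D3(BJ)/def2-SVP, 4.6 eV.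

By bond order is meant the Wiberg bond order in the IAO basis, by charge the IAO charge, at B3LYP-D3(BJ)/def2-SVP. Which way does charge go between the partners? Partner A has given up 0.11 e of charge at the transition state, and partner B has taken up 0.11 e of charge at the transition state. For one dipole end, the path opens with a charge of -0.36 e on C4 at the reactant end of the path, and the saddle point has a charge of -0.30 e on C4 at the transition state.

Last question: how far along is the structure at the saddle point? The old bonds stand at a C4-N3 bond order of 1.34, an N3-C5 bond order of 1.34 and a C9-C8 bond order of 1.71. The new ones show a C4-C9 bond order of 0.24 and a C5-C8 bond order of 0.23. C4-C9 and C5-C8 are about equally far along at the transition state. The two forming bonds have made 19% of their change in bond order on average at the transition state. The blind forecast that the transition state would be early holds: this is an early transition state.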